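`[Rh+2:2]<-1<-2<-3<-4(<-[n:5]5c(C(=O)[NH:7]c6n[nH]nn6)cc(C)cc5-c5ccc(CCC)c[cH:1]5)(<-[cH-]5[cH]4[cH]3[cH]1[cH]25)[O:3]C(C(C)(C)C)=[O:6]`

Start with the organic partner: a pyridine ring sits on Rh2 through N5, with an aryl ring on one flank of that nitrogen and an amide on the other. A methyl group lies opposite N5 on the pyridine, the amide nitrogen carries H7 and a tetrazole ring, and the aryl ring carries a propyl group opposite its link to the pyridine. C1 is the aryl carbon next to that link, and it holds H1. `[Rh+2:2]<-1<-2<-3<-4(<-[n:5]5c(C(=O)[NH:7]c6n[nH]nn6)cc(C)cc5-c5ccc(CCC)c[cH:1]5)(<-[cH-]5[cH]4[cH]3[cH]1[cH]25)[O:3]C(C(C)(C)C)=[O:6]>>[Rh+2:2]<-1<-2<-3<-45(<-[cH-]6[cH]1[cH]2[cH]4[cH]36)(<-[O:3]=C([OH:6])C(C)(C)C)<-[n:5]1c(C(=O)[NH:7]c2n[nH]nn2)cc(C)cc1-c1ccc(CCC)c[c:1]51` Arrows in the drawing mark ligand atoms that lend electrons to the metal, and arrows from neighbouring carbons stand together for one side-on hold. Both energies and geometries were computed with the neural network potential OrbMol v2. The ligands on Rh2 at the start include cyclopentadienyl and pivalate. What happens here is a metalation of an aromatic carbon by rhodium, with the proton passed to a bound carboxylate. As drawn, Rh2-C1 and H1-O6 form, and C1-H1 breaks. In the end drawing a new ring runs through Rh2, N5, the two linking carbons and C1, and the acid stays on Rh2 through O3. The system is a singly charged cation, taken without a counterion.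

Now the open questions. Does C1 already sit within range of the metal before anything happens? At the start C1 is within reach of Rh2, a contact that is not drawn. How does the new metal-carbon contact build up across the three points? In the first minimum Rh2-C1 is 2.47 Å, at the transition state 2.19 Å, in the second minimum 2.02 Å. How far along is H1 on its trip at the top of the climb? C1-H1 is 1.08 Å in the first minimum and 1.29 Å at the transition state. And on the receiving end? At the transition state H1-O6 is 1.39 Å, in the second minimum 0.98 Å. What line does H1 travel along? The angle C1-H1-O6 is 165° in the transition state. Does O3 stay firmly on Rh2 during all this? Rh2-O3 measures 2.09 Å at the saddle, against 2.05 Å in the first minimum and 2.15 Å in the second minimum. What does the angle around the metal look like at the top? The angle O3-Rh2-C1 measures 99° at the saddle. At the transition state the angle N5-Rh2-C1 is 79°, in the second minimum 79°. Does the amide H7 stay in touch with O3? The contact H7···O3 moves from 1.8 Å through 1.9 Å in the transition state to 2.0 Å.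

On to the energies. OrbMol v2 approximates ωB97M-V/def2-TZVPD, and a small network trained at that level on like steps corrected its electronic energies. Zero-point energy is not part of the electronic energies, and a hydrogen moves in this step. Barriers count from the first minimum, as gas-phase electronic energy. This step carries an 11.1 kcal/mol barrier. The barrier is that of a single starting conformer. The barrier is counted from the form with a free carboxylate arm, not from the chelate. Counted from the start, the final form is 9.1 kcal/mol lower. The second minimum faces a return barrier of 20.2 kcal/mol. Only this step of the cycle was computed.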